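Student: For the step `C/[C:9](=[N:3]\O)[O:7][CH:6]=O>>C[C:9]([N:3](O)[CH:6]=O)=[O:7]`, which bonds have to change, and what does its barrier come to?

Tutor: C6-N3 has to form and C6-O7 has to break. A carbon-nitrogen bond forms, a carbon-oxygen bond breaks, a carbon-oxygen single bond becomes a double bond and a carbon-nitrogen double bond becomes a single bond: this pattern the step shares with the other members of its class, steps that start from one molecule, all from two public data sets, all recomputed at one level. Membership goes by the changing bonds and by which of them share an atom, not by what else the molecule bears; the largest member has 9 non-hydrogen atoms. Start with the reactant, an open chain. C9 carries a methyl group and two further atoms: N3 through a double bond and O7 through a single bond. N3 carries a hydroxyl group besides C9. O7 is the bridge between C9 and C6, and C6 is a formyl carbon, bearing one hydrogen and a doubly bonded oxygen. Along the chain N3, C9, O7, C6, the atoms N3 and C6 stand three bonds apart. At the saddle point the reacting atoms form a ring of four atoms. C6-N3 is the new bond to nitrogen, C9-O7 rises to a double bond, and C9-N3 drops to a single bond. New in the product `C[C:9](=[O:7])[N:3](O)[CH:6]=O`: N3 bears the formyl carbon C6 beside C9 and the hydroxyl group, C9 is an acetyl carbon doubly bonded to O7, and O7 bears C9 alone. In this class one molecule passes through the saddle point; level, geometries and harmonic frequencies: B3LYP-D3(BJ)/def2-SVP, gas phase; both barriers count from the minimum at the reactant end of the path. The zero-point energy is the vibrational energy left at absolute zero; the saddle point's share less the starting point's is added to the electronic barrier. For this step the calculation gives 26.3 kcal/mol in electronic energy and 25.4 kcal/mol with zero-point energy: its correction is -0.9 kcal/mol. Over 46 counted steps of the class: a median correction of -2.1 kcal/mol, -3.1 kcal/mol to -1.1 kcal/mol for four in five; this step's correction lies over that range. For a further step of the class: its electronic barrier less 2.1 kcal/mol, margin 1.0 kcal/mol: enough in at least four of five counted steps. Here: 24.2 kcal/mol with the median correction, 25.4 kcal/mol by the calculation: 1.2 kcal/mol apart, outside the margin.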